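`C[C@H:3]([C@H]1CN1)[OH:5]`

The carbon C3 of this alcohol carries four groups: a methyl group, the hydrogen H3, the hydroxyl oxygen O5 and a carbon of a ring. That ring is an aziridine, three atoms in all, made up of a nitrogen, a methylene group and the carbon that holds the side chain. The oxygen O5 bears the second hydrogen of interest, H5. The step to be followed is `C[C@H:3]([C@H]1CN1)[OH:5]>>C[C:3]([C@H]1CN1)=[O:5].[H][H]`. On the right stand a methyl ketone that keeps the aziridine ring and a molecule of hydrogen.

Setting the two sides against each other fixes what has to happen. H3-H5 forms, C3-H3 and O5-H5 break, and C3-O5 rises to a double bond. Both hydrogens come from the same molecule, so the step has one reactant and two products. None of the ring bonds changes. At the transition state the reacting atoms C3, H3, H5 and O5 form a ring of four atoms. The stereocentre at C3 is gone in the ketone, and the one in the ring stays as drawn.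

What would one expect from these structures alone? The forecaster reasoned that a four-centre arrangement would offer poor orbital overlap. It argued that the methyl and aziridinyl groups should have only a small effect. The forecaster expected a barrier typical of a secondary alcohol. The forecaster judged the carbon-hydrogen bond to be the weaker of the two bonds that give up hydrogen, so C3-H3 should stretch first. The hydrogen-hydrogen bond would then form as H3 swung toward H5. The forecaster reasoned that the step would cost energy, so the transition state should look like the products. It concluded that the new bond would be largely developed there and that the transition state would be late. The forecaster pictured a single saddle with no intermediate, and it expected the path to run in one stage.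

Two kinds of quantity carry the account from here on: energies along the path, and the lengths and bond orders of the bonds to hydrogen. For the energies, barriers are counted from the minimum at the reactant end of the path; unless something else is named they are given in electronic energy, in the gas phase, at B3LYP-D3(BJ)/def2-SVP. For the bonds, the charges are IAO charges and the bond orders are of Wiberg's kind, in the IAO basis.

The opening stop lies on the way up, and the atoms to watch are H3 and H5 with their partners. 24% into the stretch of the path in which the bonds change, the electronic energy at B3LYP-D3(BJ)/def2-SVP in the gas phase stands at 67.5 kcal/mol above the minimum at the reactant end of the path; H3-H5 is 1.26 Å long (bond order 0.06), C3-H3 is 1.41 Å long (0.69), O5-H5 is 1.13 Å long (0.57).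

Where does the transition state lie? The transition state comes at 46% of the stretch of the path in which the bonds change. The blind forecast that the transition state would be late does not hold: judged by how far the bond changes have come, the transition state is central.

How high does it stand? That saddle point corresponds to a barrier in electronic energy above the minimum at the reactant end of the path at B3LYP-D3(BJ)/def2-SVP in the gas phase that comes to 84.4 kcal/mol. Beside it stands a barrier in electronic energy above the minimum at the reactant end of the path at ωB97M-V/def2-TZVP//B3LYP-D3(BJ)/def2-SVP in the gas phase that comes to 87.1 kcal/mol. For the height, the blind forecast of 80.0 kcal/mol for the barrier in electronic energy above the minimum at the reactant end of the path at B3LYP-D3(BJ)/def2-SVP in the gas phase was 4.4 kcal/mol too low.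

Do the bonds change together or one after the other? The saddle point offers one comparison. At the transition state, C3-H3 is further along than H3-H5, and O5-H5 is further along than H3-H5 at the transition state. On the sequence along the whole path, the blind forecast that C3-H3 would change before H3-H5 along the path has the numbers leaning in its favour: they put C3-H3 ahead, though not by enough on every measure for a firm call. The forecast that the path would run in one stage holds: the path has a single stage.

The same three bonds deserve one further look, on the far side of the saddle point. 98% into the stretch of the path in which the bonds change, the electronic energy at B3LYP-D3(BJ)/def2-SVP in the gas phase stands at 44.6 kcal/mol above the minimum at the reactant end of the path; H3-H5 is 0.76 Å long (bond order 0.86), C3-H3 is 1.94 Å long (0.02), O5-H5 is 1.87 Å long (0.00). At 98% of that stretch the path is not yet at its end: the energy there lies 26.8 kcal/mol above the minimum at the product end of the path. The step carries a reaction energy in electronic energy between the minima at the two ends of the path at B3LYP-D3(BJ)/def2-SVP in the gas phase that comes to 17.8 kcal/mol.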